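`NC[CH:3](O)[N+:1]#[C-:6]`

Straight from the drawing: the reacting carbon C3 carries a hydroxyl group and one hydrogen, its neighbour is a methylene carbon bearing a primary amino group, and its fourth bond runs to N1 of an isocyano group whose outer atom is C6, as in `NC[CH:3](O)[N+:1]#[C-:6]>>NC[CH:3](O)[C:6]#[N:1]`. A carbon-carbon bond forms and a carbon-nitrogen bond breaks: this pattern the step shares with the other members of its class, steps that start from one molecule, all from a public data set, all recomputed alike. For the class it counts which bonds change and which of them share an atom, nothing else in the molecule; no member has more than 10 non-hydrogen atoms. The reactant, `[C-:6]#[N+:1][CH:3](O)CN`, is a small isocyanide built on a two-carbon chain, with six non-hydrogen atoms, and the hydroxyl group and the isocyano group share C3. Four different groups sit on C3, and the drawing assigns it no configuration. N1 is triply bonded to C6 and has a positive formal charge, while C6 is terminal, has a negative formal charge and carries no hydrogen. One molecule goes in, one comes out, and the two are isomers. C3-N1 breaks and C3-C6 forms, which attaches the same two-atom unit to C3 through its other end. In `[N:1]#[C:6][CH:3](O)CN`, a nitrile, C3 now bears the cyano carbon C6, N1 is the terminal nitrogen, and both atoms are formally neutral. Barriers from the minimum at the reactant end of the path, in electronic energy, in the gas phase, on geometries optimised at B3LYP-D3(BJ)/def2-SVP. -0.2 kcal/mol: by so much this step's barrier moves from B3LYP/def2-SVP, 37.9 kcal/mol, to B3LYP-D3(BJ)/def2-SVP, 37.7 kcal/mol. Among the 155 steps of its class computed alike the median move is +0.3 kcal/mol; between -0.3 kcal/mol and +0.8 kcal/mol lie eight of ten: this step lies inside that span. In the median the class hardly moves, by +0.3 kcal/mol: what matters is the allowance; for a next step computed alike expect the barrier at B3LYP-D3(BJ)/def2-SVP within 0.6 kcal/mol of its barrier at B3LYP/def2-SVP plus the class's median: in the class itself that held for eight of ten or more of the steps. Taken as it is, this step's barrier at B3LYP/def2-SVP misses the one at B3LYP-D3(BJ)/def2-SVP by 0.2 kcal/mol; the sum with the median, 38.2 kcal/mol, is 0.5 kcal/mol off, within the allowance; for this one step adding the median widens the miss. The 155 steps counted include this step.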